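The ring of atoms in which the bonds change has five members at the transition state, and the reaction `C/[N:7]=[N+:5](\C)[N-:6]c1ccccc1.[CH2:1]=[CH2:4]>>C[N:7]1[N:5](C)[N:6](c2ccccc2)[CH2:4][CH2:1]1` supplies them: N7, N5 and N6 from the nitrogen chain, C1 and C4 from ethylene.

What does the nitrogen partner bring to that ring? In `C/[N:7]=[N+:5](\C)[N-:6]c1ccccc1`, N7 carries a methyl group and a double bond to N5. N5 carries the second methyl group and a formal positive charge, and a single bond joins it to N6. N6 carries a formal negative charge and the phenyl ring. The ends of the chain are N7 and N6, and N5 stands between them.

And the other partner? In `[CH2:1]=[CH2:4]`, C1 and C4 are joined by a double bond, and each carries two hydrogens. As drawn, only the labels tell C1 and C4 apart.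

Which bonds must form? The product `C[N:7]1[N:5](C)[N:6](c2ccccc2)[CH2:4][CH2:1]1` answers this: N7 is bound to C1, and N6 is bound to C4. N7-C1 forms and N6-C4 forms in the same step, and these two new bonds close the ring.

What becomes of the bonds already there? N7-N5 drops to a single bond, and C1-C4 drops to a single bond. N5-N6 is drawn single on both sides of the reaction. The formal charges on N5 and N6 are gone in the product, where every ring atom is neutral as drawn.

What stays as it is? The methyl groups on N7 and N5, the phenyl ring on N6 and the hydrogens on C1 and C4 all appear unchanged in the product.

How high is the barrier of this step?

No structure was relaxed in a solvent: each number there rests on single points at the gas-phase geometries and is set against the gas phase; energies are electronic, at B3LYP-D3(BJ)/def2-SVP, the barrier counted from the complex of the two partners; 0.5 kcal/mol or less counts as about the same. The calculation gives the step a barrier of 12.3 kcal/mol in the gas phase. For acetonitrile, the conductor-like model raises the barrier by 2.0 kcal/mol; SMD raises it by 1.3 kcal/mol. For toluene, the conductor-like model raises the barrier by 1.1 kcal/mol; SMD raises it by 0.1 kcal/mol: the second counts as about the same as in the gas phase. Acetonitrile leaves the barrier 0.9 kcal/mol above where toluene leaves it, both in the conductor-like model.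

The charges are IAO charges. The labelled atoms are N5, N6 and N7 of the chain and C1 and C4 of ethylene; at them N7-C1 forms, N6-C4 forms, N7-N5 drops to a single bond and C1-C4 drops to a single bond. At the transition state the labelled atoms bear 0.26 e less charge, signs aside, than at the reactant end of the path. In every 100 steps computed alike whose labelled atoms bear over 0.10 e less charge, signs aside, at the transition state, acetonitrile in the conductor-like model lowers the barrier in 31, raises it in 33 and leaves it about the same in 36: this step belongs to the 33 with the higher barrier; in SMD acetonitrile raises this step's barrier.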